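`C[C:1]#[N+:5][N-:2][C:6](C(F)F)=[CH2:8]`

Reacting atoms and their groups: C1 carries a methyl group, C6 carries a difluoromethyl group, and C8 is a methylene end with two hydrogens. Written out, the step is `C[C:1]#[N+:5][N-:2][C:6](C(F)F)=[CH2:8]>>C[C:1]1=[N:5][N:2]=[C:6](C(F)F)[CH2:8]1`. The step drawn here, read from left to right, is a 1,5-electrocyclisation of an N-vinyl nitrile imine. On the left stands an open chain: C1 is triply bonded to N5, N5 has a formal plus charge, N2 beside it has a formal minus charge, and N2 is singly bonded to C6, which is doubly bonded to C8. On the right stands an uncharged five-membered ring of C1, N5, N2, C6 and C8. C1-C8 is the one new bond, and it closes that ring. No bond breaks. N2-C6 rises to a double bond. C6-C8 drops to a single bond. C1-N5 is drawn triple on the left and double on the right. Only the level of the energy changes: the geometries are those of B3LYP-D3(BJ)/def2-SVP; each reaction energy is taken between the reactant and the product, each at its lowest located minimum; the comparison is of electronic energies in the gas phase. This step's reaction energy is -37.4 kcal/mol at B3LYP/def2-SVP and -38.6 kcal/mol at B3LYP-D3(BJ)/def2-SVP: a shift of -1.2 kcal/mol. Among the 133 steps counted for this class, shifts run from -2.1 kcal/mol to -0.7 kcal/mol in eight cases of ten, with a median of -1.5 kcal/mol; this step, one of those counted, lies inside that span. With a further step of this class in hand, its reaction energy at B3LYP/def2-SVP less 1.5 kcal/mol stands for the one at B3LYP-D3(BJ)/def2-SVP; the margin is 0.8 kcal/mol, that span's farthest reach from its median; such a margin covers the move from one level to the other and says nothing of the error left at the second. On this step: -37.4 kcal/mol less 1.5 kcal/mol gives -38.9 kcal/mol; the value computed at B3LYP-D3(BJ)/def2-SVP is -38.6 kcal/mol, 0.3 kcal/mol away, inside the margin. On the same geometries the more reliable ωB97M-V/def2-TZVP gives this step a reaction energy of -49.6 kcal/mol.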